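Notes to self on what "the barrier" means for this cycloaddition. Start from the drawing: `c1coc(/[CH:7]=[CH:6]/[CH:2]=[CH2:8])c1.O=C[CH:3]=[CH2:1]>>O=C[C@@H:3]1[C@H:7](c2ccco2)[CH:6]=[CH:2][CH2:8][CH2:1]1`. The diene `[CH2:8]=[CH:2]/[CH:6]=[CH:7]/c1ccco1` carries a furan ring on C7, and its other end, C8, is a plain methylene. In `[CH2:1]=[CH:3]C=O` the aldehyde group sits on C3, and C1 is again a methylene end. Two bonds form, C8-C1 and C7-C3, and the reacting atoms make a ring of six at the saddle point, which is endo and has the aldehyde carbonyl group s-cis to the reacting C3-C1 double bond. In the product the furan-bearing C7 and the aldehyde-bearing C3 are neighbours in a cyclohexene.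

The forecaster reasoned that the furan ring pushes up the filled frontier orbital of the diene, and that the aldehyde pulls down the empty orbital of the other partner. It reasoned that the pair is therefore well matched and expected a barrier typical of a mildly activated diene with a small acceptor alkene. For the reaction energy the forecaster argued from the trade of two pi bonds for two sigma bonds, and it thought that the lost conjugation on both sides should take something off the release.

Convention before any energy: barriers are counted from the separated molecules; unless something else is named they are given in electronic energy, in the gas phase, at ωB97M-V/def2-TZVP//B3LYP-D3(BJ)/def2-SVP. In that convention the saddle point stands for a 15.7 kcal/mol barrier in electronic energy above the separated molecules at ωB97M-V/def2-TZVP//B3LYP-D3(BJ)/def2-SVP in the gas phase. On the height, the blind forecast of 18.5 kcal/mol for the barrier in electronic energy above the separated molecules at ωB97M-V/def2-TZVP//B3LYP-D3(BJ)/def2-SVP in the gas phase lies 2.8 kcal/mol over the calculated value. The step as a whole has a reaction energy in electronic energy between the separate, relaxed molecules of the two sides at ωB97M-V/def2-TZVP//B3LYP-D3(BJ)/def2-SVP in the gas phase that comes to -40.9 kcal/mol. The blind forecast of -30.0 kcal/mol for the reaction energy in electronic energy between the separate, relaxed molecules of the two sides at ωB97M-V/def2-TZVP//B3LYP-D3(BJ)/def2-SVP in the gas phase lies 10.9 kcal/mol over the calculated value.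

Now the kinds of energy. With the vibrational ground level included, I get a 17.8 kcal/mol barrier in electronic energy with zero-point energy above the separated molecules at ωB97M-V/def2-TZVP//B3LYP-D3(BJ)/def2-SVP in the gas phase. The enthalpy of activation is the enthalpy of the transition state minus that of the starting point, that is, the electronic difference plus zero-point and thermal terms. Here it appears as a 16.8 kcal/mol barrier in enthalpy above the separated molecules at ωB97M-V/def2-TZVP//B3LYP-D3(BJ)/def2-SVP in the gas phase. The free-energy step is the one to remember: going from electronic energy to free energy (harmonic, 1 atm) at B3LYP-D3(BJ)/def2-SVP in the gas phase raises the barrier, counted from the separated molecules, by 14.9 kcal/mol. The harmonic number itself is a 30.6 kcal/mol barrier in free energy (harmonic, 1 atm) above the separated molecules at ωB97M-V/def2-TZVP//B3LYP-D3(BJ)/def2-SVP in the gas phase. Changing how the low modes are handled gives a 31.4 kcal/mol barrier in free energy (low modes after Grimme, 1 atm) above the separated molecules at ωB97M-V/def2-TZVP//B3LYP-D3(BJ)/def2-SVP in the gas phase. Changing the standard state as well, the same saddle point is quoted as a 29.5 kcal/mol barrier in free energy (low modes after Grimme, 1 M) above the separated molecules at ωB97M-V/def2-TZVP//B3LYP-D3(BJ)/def2-SVP in the gas phase.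

Last question: from where do I count? The two partners can form a complex on the way in, and that is a second legitimate starting point. Counted from there, the calculation has a 14.3 kcal/mol barrier in electronic energy above the complex of the two partners at ωB97M-V/def2-TZVP//B3LYP-D3(BJ)/def2-SVP in the gas phase.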